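`C[S@@+:3]([CH2-:6])[CH2:4][CH2:2]c1cccc(C#N)c1`

Three bonds to track here: H2-C6 has to form, while H2-C2 and C4-S3 have to break. The reaction as drawn: `C[S@@+:3]([CH2-:6])[CH2:4][CH2:2]c1cccc(C#N)c1>>C[S:3][CH3:6].N#Cc1cccc([CH:2]=[CH2:4])c1`. The step drawn here, read from left to right, is an alpha',beta elimination of a free sulfonium ylide over five centres, the ylide carbon taking the beta hydrogen, giving an alkene and a sulfide.

On the left, the reactant `[CH2-:6][S@+:3](C)[CH2:4][CH2:2]c1cccc(C#N)c1` has a formal plus charge on S3 and a formal minus charge on C6, a methylene carbon bonded to S3. S3 carries three carbons: C6, C4 and a methyl group. C4 is bonded to C2, and C2 carries H2, one further hydrogen and a benzene ring with the cyano group in the meta position. Going round the reacting atoms, H2 is on C2, C2 on C4, C4 on S3, S3 on C6, and the new bond H2-C6 closes the circuit. At the transition state these atoms form a ring of five atoms.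

On the right stand the sulfide `C[S:3][CH3:6]` and the alkene `[CH2:4]=[CH:2]c1cccc(C#N)c1`. In the sulfide, C6 has become a methyl group holding the former H2, and S3 keeps C6 and the methyl group it had. In the alkene, C2-C4 rises to a double bond, and the benzene ring and the cyano group are drawn unchanged. The formal charges are gone on the right.

Now the open points, one at a time. One convention for what comes: bond orders are Wiberg bond orders in the IAO basis. Where does the transition state lie? 27% of the stretch of the path in which the bonds change lies before the transition state. By how much have the forming and breaking bonds changed at that point? At the transition state the three forming and breaking bonds stand, on average, at 28% of their change in bond order; under 40% counts as early and over 60% as late, so it is early; the per cent of the stretch measures something else, the place on the way. And how do H2-C6, H2-C2 and C4-S3 stand against each other there? At the transition state, H2-C6, H2-C2 and C4-S3 are about equally far along.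

On to energies. What follows is electronic energy at B3LYP-D3(BJ)/def2-SVP in the gas phase wherever nothing else is named, with each barrier counted from the minimum at the reactant end of the path. How high is the transition state? The calculation finds a barrier above the minimum at the reactant end of the path, in electronic energy at B3LYP-D3(BJ)/def2-SVP in the gas phase that comes to 5.2 kcal/mol. Beside it stands a barrier above the minimum at the reactant end of the path, in electronic energy at ωB97M-V/def2-TZVP//B3LYP-D3(BJ)/def2-SVP in the gas phase that comes to 11.8 kcal/mol.

Do the two bonds at H2, H2-C2 and H2-C6, change together or one after the other? Along the path H2-C2 and H2-C6 change together. Along the path the bonds change in one stage.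

The bonds to look at now are H2-C6, H2-C2 and C4-S3. 50% of the way along the stretch of the path in which the bonds change the electronic energy at B3LYP-D3(BJ)/def2-SVP in the gas phase lies 15.3 kcal/mol below the minimum at the reactant end of the path; H2-C6 measures 1.12 Å (bond order 0.86), H2-C2 measures 1.89 Å (0.08), C4-S3 measures 2.31 Å (0.29). C4-S3 and H2-C2 are the bonds to look at again. 99% of the way along that stretch the energy lies at -33.3 kcal/mol; H2-C6 measures 1.10 Å (bond order 0.94), H2-C2 measures 2.30 Å (0.02), C4-S3 measures 2.78 Å (0.08). The point at 99% of that stretch is not the path's end: its energy stands 11.6 kcal/mol above the minimum at the product end of the path. The step has a -44.9 kcal/mol reaction energy between the minima at the two ends of the path, in electronic energy at B3LYP-D3(BJ)/def2-SVP in the gas phase.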